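`C[C@H:3]([C@H]1CO1)[OH:7]`

Take the bonds to be made and broken, H3-H7, C3-H3, O7-H7 and C3-O7, and read them off this reaction: `C[C@H:3]([C@H]1CO1)[OH:7]>>C[C:3]([C@H]1CO1)=[O:7].[H][H]`. Sorted by what happens to the bonds, this step stands with steps that start from one molecule, from two public data sets, recomputed alike, in which likewise a hydrogen-hydrogen bond forms, a carbon-hydrogen bond breaks, a hydrogen-oxygen bond breaks and a carbon-oxygen single bond becomes a double bond. For the class it counts which bonds change and which of them share an atom, nothing else in the molecule; no member has more than 9 non-hydrogen atoms.

What is the starting molecule? It is `C[C@@H:3]([OH:7])[C@H]1CO1`, a secondary alcohol. C3 carries a methyl group, a carbon of an epoxide, the hydrogen H3 and the oxygen O7, and O7 in turn carries H7. The epoxide is a three-membered ring of two carbons and one oxygen, and as drawn both C3 and the ring carbon joined to it are stereocentres. Where do the two hydrogens go? You have one molecule and no partner, so both stay with each other: C3-H3 breaks, O7-H7 breaks and H3-H7 forms, in the same step. At the saddle point the reacting atoms C3, O7, H7 and H3 form a ring of four atoms. What is new in the products? C3-O7 rises to a double bond in the ketone `C[C:3](=[O:7])[C@H]1CO1`, where C3 bears the methyl group and the epoxide carbon beside O7, and O7 bears no hydrogen. The second product is dihydrogen, `[H][H]`.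

Gas phase, electronic energies, barriers from the minimum at the reactant end of the path; the geometries come from B3LYP-D3(BJ)/def2-SVP. The barrier of this step: 90.3 kcal/mol at B3LYP-D3(BJ)/def2-SVP; 92.3 kcal/mol at ωB97M-V/def2-TZVP; the move, +2.0 kcal/mol. Over 106 steps of the class, computed alike, that change has a median of +2.6 kcal/mol; its middle eight tenths run from +1.9 kcal/mol to +5.4 kcal/mol: this step lies inside that span. The class's median move, +2.6 kcal/mol, is smaller than the allowance, so it is the allowance that counts; for a next step of this class computed alike, add the class's median to its barrier at B3LYP-D3(BJ)/def2-SVP and allow 2.8 kcal/mol either way for the barrier at ωB97M-V/def2-TZVP: in the class itself that held for eight of ten or more of the steps. With nothing added this step's barrier at B3LYP-D3(BJ)/def2-SVP lies 2.0 kcal/mol from the one at ωB97M-V/def2-TZVP; the class's median brings it to 92.9 kcal/mol, which is 0.6 kcal/mol off: within the allowance. This step is itself among the 106 steps counted.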